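The reaction is `F[C:6]([CH:9]=[CH2:2])=[CH2:8].C1CC1[CH:5]=[O:3]>>F[C:6]1=[CH:9][CH2:2][O:3][C@H:5](C2CC2)[CH2:8]1`. One molecule as drawn is a butadiene chain with a fluorine atom on an inner carbon; the other is an aldehyde whose carbonyl carbon is bonded to a cyclopropyl ring. In the product a six-membered ring holds the oxygen atom, with one double bond left in it. C8-C5 forms and C2-O3 forms. In the naming used below, partner A is `[CH2:2]=[CH:9][C:6](=[CH2:8])F`, which bears C2, C6, C8 and C9, and partner B is `[O:3]=[CH:5]C1CC1`, which bears O3 and C5. In the calculation, where the path begins, the two partners lie side by side in one complex.

The Wiberg bond orders (IAO basis, at B3LYP-D3(BJ)/def2-SVP) of the bonds that change, each at the reactant end of the path, at the transition state and at the product end: C8-C5 0.00, 0.48, 0.97; C2-O3 0.01, 0.38, 0.98; C6-C9 1.07, 1.37, 1.83; C8-C6 1.83, 1.36, 1.02; C9-C2 1.91, 1.47, 1.01; C5-O3 1.87, 1.41, 0.95. The synchronicity at the transition state is 0.88: it is counted only over the bonds that form or break (C8-C5 and C2-O3), not over those that only change their order, and 1 would mean that all of them have gone through the same share of their change in bond order. C8-C5 joins the methylene end next to the fluorine-bearing carbon to the carbonyl carbon, and C8-C5 makes up 62% of the stretching of the two forming bonds in the transition state's imaginary mode (565i cm-1): the largest share. The reacting atoms form a ring of six atoms at the transition state, and its shape is endo.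

In e, and once more in the order reactant end of the path, transition state, product end, the labelled atoms bear these IAO charges, at B3LYP-D3(BJ)/def2-SVP: C8 -0.35, -0.34, -0.28; C6 0.29, 0.34, 0.28; C9 -0.16, -0.23, -0.24; C2 -0.27, -0.12, -0.03; C5 0.27, 0.18, 0.10; O3 -0.40, -0.45, -0.40. C2 is the methylene end of the unsubstituted vinyl group, the carbon that becomes bonded to the carbonyl oxygen O3; among the labelled atoms C2 has become more positive by 0.15 e on the way to the transition state, more than any other. For the fluorinated chain as a whole, partner A as a whole bears a net charge of +0.17 e at the transition state: it has given up that much negative charge to the other partner. Reactant end of the path, transition state, product end: in that order, the sum of the Wiberg orders of the changing bonds that end at one atom: C2 (C2-O3 and C9-C2): 1.92, 1.85, 1.99, the transition state's neither the lowest nor the highest of the three by as much as 0.10. For the closure of the oxygen-containing ring the calculation gives a 27.0 kcal/mol barrier in electronic energy above the separated molecules at ωB97M-V/def2-TZVP//B3LYP-D3(BJ)/def2-SVP in the gas phase.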